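`C[C:3](=[O:8])[N:7](C(F)F)[Si:1](C)(C)C>>C/[C:3]([O:8][Si:1](C)(C)C)=[N:7]\C(F)F`

`C[C:3](=[O:8])[N:7](C(F)(F)F)[Si:1](C)(C)C>>C/[C:3]([O:8][Si:1](C)(C)C)=[N:7]\C(F)(F)F`

The two reactions drawn here belong to one class: read from left to right, each is a 1,3-shift of a silyl group from nitrogen to oxygen.

Both reactions share an acetyl unit, a trimethylsilyl group and the same set of bond changes. Each reactant is a tertiary amide: N7 is bonded to the carbonyl carbon C3, to the silicon Si1 of the trimethylsilyl group and to the carbon of a fluorinated methyl group, while C3 also bears a methyl group and the carbonyl oxygen O8. In the same step, the new bond Si1-O8 forms and Si1-N7 breaks, and the trimethylsilyl group stays intact as it changes its point of attachment. As drawn, C3-O8 drops to a single bond and N7-C3 rises to a double bond. The one group that is changed stands on N7, an atom of the reacting set whose bond to silicon breaks: the difluoromethyl member has a difluoromethyl group there, with two fluorines and a hydrogen on its carbon, and the trifluoromethyl member has a trifluoromethyl group, with three fluorines. Each product is a silyl imidate, in which C3 bears the methyl group, O8 carries the trimethylsilyl group and N7 retains the fluorinated group.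

A barrier means, for both members, the height above the reactant at its lowest located minimum; each structure is optimised at B3LYP-D3(BJ)/def2-SVP, and the harmonic frequencies are computed on it at the same level; the barriers are given at B3LYP-D3(BJ)/def2-SVP, in the gas phase, all of them; which barrier is the lower is said only for gaps over 1.0 kcal/mol; the free energies are for 298.15 K, each molecule taken as an ideal gas at 1 atm. In electronic energy the calculation gives 18.3 kcal/mol for the difluoromethyl member and 15.3 kcal/mol for the trifluoromethyl member: the two lie 3.0 kcal/mol apart, and the trifluoromethyl member has the lower barrier. The difluoromethyl member comes to a barrier of 17.3 kcal/mol in free energy, the trifluoromethyl member to one of 14.6 kcal/mol; the gap is 2.7 kcal/mol, and the lower barrier is the trifluoromethyl member's. The difluoromethyl member's barrier moves by -1.0 kcal/mol from electronic energy to free energy, the trifluoromethyl member's by -0.7 kcal/mol; the trifluoromethyl member's barrier less the difluoromethyl member's makes a gap of -3.0 kcal/mol before the change and of -2.7 kcal/mol after, a move of 0.3 kcal/mol. Taking the counted pairs of the class together, 236 pairs of 163 reactions, 0.6 kcal/mol is the median size of a barrier's move and 0.5 kcal/mol that of a gap's; eight of ten gaps move by 1.2 kcal/mol or less; of the 158 pairs whose gap is called in electronic energy, the order in free energy is the same in 127, the reverse in 2 and too close to call in 29; this pair is among those counted. Should a further pair of this class come up, the estimate of the gap in free energy is the gap in electronic energy, to within 1.2 kcal/mol in eight cases of ten; against a gap's 0.5 kcal/mol, a barrier's own median move is 0.6 kcal/mol: more, but not twice as much; the 1.2 kcal/mol comes from the spread of the gaps' moves and says nothing of the error of the harmonic treatment. This pair's gap moves by 0.3 kcal/mol, within the allowance of 1.2 kcal/mol; the trifluoromethyl member has the lower barrier in electronic energy and in free energy alike: the order holds.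

How often such an estimate holds was counted on some computed cases of the class; for further cases it may hold less often.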